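Faced with `Brc1ccc([C:3]([CH:4]=[C:1]=[O:8])=[O:7])cc1.FC(F)(F)[CH:6]=[O:10]>>FC(F)(F)[C@@H:6]1[O:7][C:3](c2ccc(Br)cc2)=[CH:4][C:1](=[O:8])[O:10]1`, the forecaster reasoned that the ketene carbon C1 should be strongly electrophilic and should draw O10 toward it. As drawn, from left to right, this step is a [4+2] cycloaddition of an alpha-oxoketene with a carbonyl compound to a 1,3-dioxin-4-one. Partner A is `[O:8]=[C:1]=[CH:4][C:3](=[O:7])c1ccc(Br)cc1`, which bears C1, C3, C4, O7 and O8, and partner B is `[O:10]=[CH:6]C(F)(F)F`, which bears C6 and O10. Reading the drawing, we see two bonds form, O7-C6 and C1-O10, while C6-O10, O7-C3 and C4-C1 each drop to a single bond and C3-C4 rises to a double bond. The product as drawn carries a six-membered ring.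

Let us stay with the forecaster's line of thought. The forecaster thought O7 nucleophilic through its conjugation, and it expected O7 to close onto C6 in the same motion. It reasoned that the trifluoromethyl group would make O10 a poorer donor toward C1. That group should also make C6 a very strong acceptor. The forecaster concluded that the transition state should be less lopsided than usual, with C1-O10 shorter than O7-C6 and both bonds stretched relative to the product. It guessed a length for each of the two. The forecaster reasoned that both partners were activated and that the arrangement needed no charge separation, so it guessed a barrier from the pre-formed complex. The forecaster judged that the new bonds would be only partly formed and the ketene mostly linear, and it concluded that the transition state would be central.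

Now we go to the calculation, starting from the saddle point, which has a single imaginary frequency of 184i cm-1. Take the bond from O7 to C6: the optimised structure has O7-C6 at 2.01 Å at the transition state, and the forecast of 2.10 Å for O7-C6 is 0.09 Å longer than the calculated value and counts as a hit. For the other new bond we write down C1-O10 at 2.14 Å. The forecast of 1.85 Å for C1-O10 is 0.29 Å shorter than the calculated value. The guess that C1-O10 would be shorter than O7-C6 at the transition state does not hold. For scale we put beside them O7-C6 at 1.41 Å at the product end of the path and C1-O10 at 1.39 Å.

We need a yardstick now: the bond orders are of Wiberg's kind, in the IAO basis and the charges are IAO charges, at B3LYP-D3(BJ)/def2-SVP. On that yardstick the saddle point has a bond order of 0.27 for O7-C6 at the transition state and a bond order of 0.17 for C1-O10. In partner B we find a bond order of 1.67 for C6-O10. Bond by bond, O7-C6 has covered 25% of the way to its product bond order, and C1-O10 has covered 18% of the way to its product bond order. On average the two forming bonds stand at 22% of their change in bond order. The blind forecast that the transition state would be central does not hold: the transition state is early. Along the path the bonds change in one stage.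

Now the energies, and we fix the convention: barriers are counted from the complex of the two partners; unless something else is named they are given in electronic energy with zero-point energy, in the gas phase, at ωB97M-V/def2-TZVP//B3LYP-D3(BJ)/def2-SVP. The cost of bending the partners into this geometry comes up next. The electronic distortion energy of partner B at B3LYP-D3(BJ)/def2-SVP in the gas phase, 4.3 kcal/mol, is smaller than that of partner A, 10.3 kcal/mol. Against that cost we set an electronic interaction energy of -17.9 kcal/mol between the two distorted partners at the transition state at B3LYP-D3(BJ)/def2-SVP in the gas phase. On the orbital side, the gap from the HOMO of partner A to the LUMO of partner B at B3LYP-D3(BJ)/def2-SVP, 4.8 eV, is smaller than the gap from the HOMO of partner B to the LUMO of partner A at B3LYP-D3(BJ)/def2-SVP, 6.2 eV. We also note a reaction energy of -22.8 kcal/mol in electronic energy with zero-point energy between the minima at the two ends of the path at ωB97M-V/def2-TZVP//B3LYP-D3(BJ)/def2-SVP in the gas phase. Finally we ask how high the climb is. With the saddle point and the minima on both sides kept as optimised at B3LYP-D3(BJ)/def2-SVP, the barrier in electronic energy with zero-point energy above the complex of the two partners in the gas phase comes to 7.4 kcal/mol at B3LYP-D3(BJ)/def2-SVP, 7.8 kcal/mol at B3LYP/6-31G(d), 7.8 kcal/mol at B3LYP-D3(BJ)/6-31G(d), 6.1 kcal/mol at PBE0-D3(BJ)/def2-SVP and 10.6 kcal/mol at ωB97M-V/def2-TZVP. The blind forecast of 12.0 kcal/mol for the barrier in electronic energy with zero-point energy above the complex of the two partners at ωB97M-V/def2-TZVP//B3LYP-D3(BJ)/def2-SVP in the gas phase lies 1.4 kcal/mol over the calculated value and counts as a hit.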